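Here is the step on the board: `C[S@:5](=[O:9])[C:2](C)(C)[CH2:4]c1cccnc1>>C[S:5][OH:9].C[C:2](C)=[CH:4]c1cccnc1`. Let us look at the groups around the reacting atoms. S5 carries a methyl group and the oxygen O9. C2 carries two methyl groups besides S5. Its neighbour C4 carries H4, a second hydrogen and a pyridine ring. The drawing tells us that H4-O9 forms, that H4-C4 breaks and that C2-S5 breaks. C4-C2 rises to a double bond and S5-O9 drops to a single bond in the same step.

As drawn, from left to right, this step is a sulfoxide syn elimination.

Before we write any number, let us retell what a blind forecaster expected from these structures. The forecaster reasoned that two features of the substrate should ease the step. It thought that the two methyl groups on C2 should weaken the C2-S5 bond and that the substituted alkene should add stability. It also reasoned that the pyridine ring should spread the negative charge developing on C4 and should conjugate with the new double bond. The forecaster expected a barrier below that of a plain sulfoxide lacking these features. For the reaction energy, the forecaster judged the bonds lost and gained to be close to balanced. It expected a positive electronic reaction energy that the conjugated alkene would keep below the average case.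

To put numbers on the board, we fix our ground: here the level is ωB97M-V/def2-TZVP//B3LYP-D3(BJ)/def2-SVP in the gas phase, energies are told in electronic energy and a barrier is measured from the reactant at its lowest located minimum, save where something else is named. The calculation finds a barrier of 34.3 kcal/mol at ωB97M-V/def2-TZVP//B3LYP-D3(BJ)/def2-SVP in the gas phase, in electronic energy, above the reactant at its lowest located minimum.

The blind forecast of 27.0 kcal/mol for the barrier in electronic energy above the reactant at its lowest located minimum at ωB97M-V/def2-TZVP//B3LYP-D3(BJ)/def2-SVP in the gas phase lies 7.3 kcal/mol under the calculated value.

Now we walk through the kinds of energy, one at a time. Next on the board goes a barrier of 30.3 kcal/mol at ωB97M-V/def2-TZVP//B3LYP-D3(BJ)/def2-SVP in the gas phase, in electronic energy with zero-point energy, above the reactant at its lowest located minimum. Then comes a barrier of 30.4 kcal/mol at ωB97M-V/def2-TZVP//B3LYP-D3(BJ)/def2-SVP in the gas phase, in enthalpy, above the reactant at its lowest located minimum.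

The free energy of activation is the difference in free energy between the transition state and the reactant at a given temperature and standard state, the quantity that fixes the rate constant.

For this step we write down a barrier of 29.8 kcal/mol at ωB97M-V/def2-TZVP//B3LYP-D3(BJ)/def2-SVP in the gas phase, in free energy (harmonic, 1 atm), above the reactant at its lowest located minimum. The treatment of the low modes leads us to a barrier of 30.0 kcal/mol at ωB97M-V/def2-TZVP//B3LYP-D3(BJ)/def2-SVP in the gas phase, in free energy (low modes after Grimme, 1 atm), above the reactant at its lowest located minimum. The standard state is the remaining thing to vary, and the harmonic treatment stands at a barrier of 29.8 kcal/mol at ωB97M-V/def2-TZVP//B3LYP-D3(BJ)/def2-SVP in the gas phase, in free energy (harmonic, 1 M), above the reactant at its lowest located minimum. The low-mode treatment stands at a barrier of 30.0 kcal/mol at ωB97M-V/def2-TZVP//B3LYP-D3(BJ)/def2-SVP in the gas phase, in free energy (low modes after Grimme, 1 M), above the reactant at its lowest located minimum.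

Now we turn to where the step leads. The path ends at a reaction energy of -1.2 kcal/mol at B3LYP-D3(BJ)/def2-SVP in the gas phase, in electronic energy, between the minima at the two ends of the path. We next write a reaction energy of 7.7 kcal/mol at ωB97M-V/def2-TZVP//B3LYP-D3(BJ)/def2-SVP in the gas phase, in electronic energy, between the minima at the two ends of the path. We also note a reaction energy of 16.9 kcal/mol at ωB97M-V/def2-TZVP//B3LYP-D3(BJ)/def2-SVP in the gas phase, in electronic energy, between the separate, relaxed molecules of the two sides.

The blind forecast of 4.0 kcal/mol for the reaction energy in electronic energy between the separate, relaxed molecules of the two sides at ωB97M-V/def2-TZVP//B3LYP-D3(BJ)/def2-SVP in the gas phase lies 12.9 kcal/mol under the calculated value.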